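Before any calculation, the forecaster had the structures and the list of bonds that change in view; no computed number was available to it. The reaction is drawn as `C[O:6][CH3:4].CC(C)(N)[CH:9]=[CH2:1]>>CC(C)(N)[CH:9]([CH2:1][O:6]C)[CH3:4]`. Partner A is `C[O:6][CH3:4]`, which bears C4 and O6, and partner B is `[CH2:1]=[CH:9]C(C)(C)N`, which bears C1 and C9. In partner A, O6 carries C4 and a second methyl group. In partner B, C1 is the terminal alkene carbon and C9 the internal one, and C9 is attached to a quaternary carbon that bears the amino group and two methyl groups. C9-C4 and C1-O6 form, C4-O6 breaks, and C9-C1 drops to a single bond. The methyl carbon C4 thus moves from O6 to C9, and O6 ends up on C1.

The forecaster pictured a four-membered array of C1, O6, C4 and C9 with the methyl carbon shared between its old and new neighbours. It reasoned that this arrangement would be electronically unfavorable. The forecaster argued that nothing would lower this cost. The ether oxygen was expected to part poorly from a methyl group without assistance, and the alkene was expected to be only weakly activated. The forecaster reasoned that the amine would be too remote to conjugate with charge developing at C1 or C9, and that it would add only a mild inductive effect. The forecaster judged that oxygen would arrive at the terminal carbon against the natural polarity of the alkene, and that the resulting charge separation would be poorly stabilized. The forecaster concluded that the barrier would fall in the range of forbidden four-center additions of sigma bonds. The breaking C4-O6 bond should be stretched beyond a normal single bond without being severed. The forming C9-C4 bond was expected to be longer still, because the methyl group should be shared between two centers in the ring. The transition state should sit near the middle of the path, since bond making and bond breaking should have advanced about equally and the reaction should release only moderate energy.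

Across the two molecules, the gap from the HOMO of partner B to the LUMO of partner A at B3LYP-D3(BJ)/def2-SVP, 8.0 eV, is larger than the gap from the HOMO of partner A to the LUMO of partner B at B3LYP-D3(BJ)/def2-SVP, 7.3 eV. For the energies, barriers are counted from the separated molecules; unless something else is named they are given in electronic energy, in the gas phase, at ωB97M-V/def2-TZVP//B3LYP-D3(BJ)/def2-SVP. The cost of bringing each molecule to its saddle-point shape comes first: the electronic distortion energy of partner A at B3LYP-D3(BJ)/def2-SVP in the gas phase, 54.4 kcal/mol, is larger than that of partner B, 20.8 kcal/mol. Including the contact between the two distorted partners, the 54.4 kcal/mol of electronic energy to distort partner A, the 20.8 kcal/mol of electronic energy to distort partner B and the electronic interaction energy of 1.0 kcal/mol between them add up to the barrier of 76.2 kcal/mol in electronic energy above the separated molecules at B3LYP-D3(BJ)/def2-SVP in the gas phase. This step comes out with an 83.3 kcal/mol barrier in electronic energy above the separated molecules at ωB97M-V/def2-TZVP//B3LYP-D3(BJ)/def2-SVP in the gas phase. The blind forecast of 68.0 kcal/mol for the barrier in electronic energy above the separated molecules at ωB97M-V/def2-TZVP//B3LYP-D3(BJ)/def2-SVP in the gas phase came out 15.3 kcal/mol too low.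

The geometry of the saddle point comes next. The optimised structure has C9-C4 at 2.53 Å at the transition state, set beside C9-C4 at 1.53 Å at the product end of the path. The blind forecast of 2.15 Å for C9-C4 at the transition state came out 0.38 Å too short. The bond to the departing methyl carbon runs from C4-O6 at 1.41 Å at the reactant end of the path to C4-O6 at 1.92 Å at the transition state. The forecast of 1.98 Å for C4-O6 came out 0.06 Å too long, which counts as a hit. The new bond to oxygen stands at C1-O6 at 1.59 Å, set beside C1-O6 at 1.41 Å at the product end of the path. The motion across the saddle point appears as a single imaginary frequency of 660i cm-1. In that motion, C4-O6 makes up 48% of the stretching of the three forming and breaking bonds in the imaginary mode, and C1-O6 makes up 36% of the stretching of the three forming and breaking bonds in the imaginary mode.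

Charges are IAO charges and bond orders are Wiberg bond orders in the IAO basis, at B3LYP-D3(BJ)/def2-SVP. The calculation finds a C9-C4 bond order of 0.42 at the transition state, a C1-O6 bond order of 0.68 and a C4-O6 bond order of 0.45. Between the two alkene carbons stands a C9-C1 bond order of 1.26. C9-C4 has covered 42% of the way to its product bond order, and C1-O6 has covered 71% of the way to its product bond order. C4-O6 has covered 54% of the way to its product bond order. The three forming and breaking bonds have made 56% of their change in bond order on average. The blind forecast that the transition state would be central holds: the saddle point is central.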